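At the reactant end of the path no bond has started to change, and the molecule is `[C-]#[N+]c1cccc(-c2cccc([N+](=O)[O-])c2)c1`. It is built from two six-membered benzene rings, joined by a single carbon-carbon bond. One ring carries an isocyano group and the other a nitro group. The whole step, with its reacting atoms labelled, is drawn as `O=[N+]([O-])c1cccc(-c2ccc[c:5]([N+:4]#[C-:8])c2)c1>>O=[N+]([O-])c1cccc(-c2ccc[c:5]([C:8]#[N:4])c2)c1`.

As drawn, from left to right, this step is a rearrangement of an isocyanide to a nitrile.

Which atoms take part? Three labelled atoms carry the change. C5 is a carbon of the benzene ring that bears the isocyano group. N4 is the nitrogen of that group and is bonded to C5. C8 is the terminal carbon of the group and is bonded to N4 alone. As drawn in the reactant, a triple bond joins N4 and C8, N4 bears a formal positive charge, and C8 bears a formal negative charge.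

Which bonds change between the two ends? The list is short: one bond forms and one breaks. C5-C8 forms, joining the ring carbon to the carbon that was terminal. C5-N4 breaks, and the ring loses its link to the nitrogen. The result is `[N:4]#[C:8][c:5]1cccc(-c2cccc([N+](=O)[O-])c2)c1`, in which C8 stands on the ring and N4 is the terminal atom of a cyano group. A triple bond joins these two atoms at this end of the path as well, and neither of them bears a formal charge here. Reactant and product hold the same atoms, so the step is a change of connection within one molecule.

What sits on or next to the reacting atoms? C8 and N4 carry no substituent of any kind. C5 bears the reacting group and has two ring neighbours, each of them a carbon with one hydrogen. The nearest substituent on this ring is the second benzene ring, which stands meta to C5. The nitro group stands on that second ring, meta to the link between the rings, and it is drawn alike in reactant and product.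

Energies are electronic, at B3LYP-D3(BJ)/def2-SVP in the gas phase, counted from the minimum at the reactant end of the path; how far a bond has come means the share made of its change in Wiberg bond order between the path's two ends. The barrier comes to 42.2 kcal/mol, the reaction energy to -19.1 kcal/mol. The saddle point in numbers: C5-C8 1.64 Å (bond order 0.68) and C5-N4 1.78 Å (bond order 0.45). 60%: so far, on the mean, the two forming and breaking bonds have come at the saddle point; over 195 steps of the class, computed alike, the median is 61%, and the middle eight tenths run from 53% to 62%: this step lies inside that span. Taken class by class, 87 classes computed alike: the classes' saddle points lie at a median of 27% in the third with the most downhill median reaction energies (-107.9 kcal/mol to -31.5 kcal/mol), 39% in the middle third, 51% in the third at the uphill end (-9.5 kcal/mol to +39.7 kcal/mol); this step's class, at -19.3 kcal/mol, belongs to the middle third; for related steps textbooks know this direction, the more downhill the earlier the saddle point, as the Hammond postulate. Within 8 points of the median of this step's class: there lie eight of ten or more of its steps, and so much a next step of the class has to allow for.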